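Start with the ring of `CC(=O)[C:7]1=[C:3](C)[CH2:2][S@@:4](=O)[O:5][CH2:8]1`, which has six atoms: C7, C3, C2, S4, O5 and C8. C7 carries an acetyl group, C3 carries a methyl group, and these two carbons share the ring double bond. C2 is a methylene between C3 and the sulfur S4. C8 is a methylene between C7 and the oxygen O5. S4 also carries a doubly bonded oxygen of its own.

The whole change is `CC(=O)[C:7]1=[C:3](C)[CH2:2][S@@:4](=O)[O:5][CH2:8]1>>CC(=O)[C:7]([C:3](C)=[CH2:2])=[CH2:8].O=[S:4]=[O:5]`. As drawn, from left to right, this step is a retro-hetero-Diels-Alder loss of sulfur dioxide from a sultine to a diene. Two bonds break, C2-S4 and C8-O5. C2-C3 and C7-C8 rise to double bonds, C3-C7 drops to a single bond, and O5-S4 rises to a double bond.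

The forecaster reasoned that the methyl and acetyl groups should both help. It expected them to end up on the inner carbons of a conjugated diene, with the acetyl carbonyl extending the pi system. That conjugation should steady the product side and should already be developing on the way up, which would ease the climb. The forecaster judged the carbon-oxygen bond at C8 to be weak and polar. Sulfur dioxide was thought to be a very good leaving fragment. The loss should therefore be easier than from a saturated cyclic sulfone. The forecaster argued that splitting one molecule into two would cost electronic energy because two sigma bonds would be traded for two pi bonds. It expected the strong sulfur-oxygen double bond and the extended conjugation to nearly pay that back, so the step should stay mildly uphill.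

Now for real numbers, and for these, unless something else is named, an energy here is an electronic energy at ωB97M-V/def2-TZVP on geometries from B3LYP-D3(BJ)/def2-SVP in the gas phase and a barrier is counted from the reactant at its lowest located minimum. The calculation arrives at a barrier that comes to 21.2 kcal/mol above the reactant at its lowest located minimum, in electronic energy at ωB97M-V/def2-TZVP//B3LYP-D3(BJ)/def2-SVP in the gas phase. The blind forecast of 25.0 kcal/mol for the barrier in electronic energy above the reactant at its lowest located minimum at ωB97M-V/def2-TZVP//B3LYP-D3(BJ)/def2-SVP in the gas phase proved 3.8 kcal/mol too high.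

The path itself starts from a minimum of its own. That start gives the same saddle point a barrier that comes to 20.2 kcal/mol above the minimum at the reactant end of the path, in electronic energy at ωB97M-V/def2-TZVP//B3LYP-D3(BJ)/def2-SVP in the gas phase.

Next, keep the structures and change the method. One set of structures, the saddle point and the minima on both sides as optimised at B3LYP-D3(BJ)/def2-SVP, gives a barrier in electronic energy above the reactant at its lowest located minimum in the gas phase of 17.0 kcal/mol at B3LYP-D3(BJ)/def2-SVP, 18.5 kcal/mol at B3LYP/6-31G(d), 25.7 kcal/mol at M06-2X/6-31G(d), 22.7 kcal/mol at PBE0-D3(BJ)/def2-SVP and 21.2 kcal/mol at ωB97M-V/def2-TZVP. Each method can also be set against the one that made the geometries. In electronic energy in the gas phase, the change from B3LYP-D3(BJ)/def2-SVP to B3LYP/6-31G(d)//B3LYP-D3(BJ)/def2-SVP raises the barrier, counted from the reactant at its lowest located minimum, by 1.5 kcal/mol. Next, in electronic energy in the gas phase, the change from B3LYP-D3(BJ)/def2-SVP to M06-2X/6-31G(d)//B3LYP-D3(BJ)/def2-SVP raises the barrier, counted from the reactant at its lowest located minimum, by 8.7 kcal/mol, and in electronic energy in the gas phase, the change from B3LYP-D3(BJ)/def2-SVP to PBE0-D3(BJ)/def2-SVP//B3LYP-D3(BJ)/def2-SVP raises the barrier, counted from the reactant at its lowest located minimum, by 5.7 kcal/mol.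

That leaves where the step ends. The path closes with a reaction energy that comes to 4.3 kcal/mol between the minima at the two ends of the path, in electronic energy at ωB97M-V/def2-TZVP//B3LYP-D3(BJ)/def2-SVP in the gas phase. It also shows a reaction energy that comes to 6.0 kcal/mol between the minima at the two ends of the path, in electronic energy at B3LYP-D3(BJ)/def2-SVP in the gas phase. The step costs a reaction energy that comes to 9.6 kcal/mol between the separate, relaxed molecules of the two sides, in electronic energy at ωB97M-V/def2-TZVP//B3LYP-D3(BJ)/def2-SVP in the gas phase. The blind forecast of 6.0 kcal/mol for the reaction energy in electronic energy between the separate, relaxed molecules of the two sides at ωB97M-V/def2-TZVP//B3LYP-D3(BJ)/def2-SVP in the gas phase proved 3.6 kcal/mol too low.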